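Bonds first, in `C[C:3]#[N+:7][CH-:9]/[C:4](C)=[N:2]/c1ccc([N+](=O)[O-])cc1>>C[c:3]1[n:7][cH:9][c:4](C)[n:2]1-c1ccc([N+](=O)[O-])cc1`: C3-N2 has to be made, and that new bond closes the ring. No bond has to break outright. C4-N2 drops to a single bond, C9-C4 rises to a double bond, and C3-N7, drawn as a triple bond in the open chain, stands as a double bond in the ring. The product ring has five atoms, N2, C3, N7, C9 and C4, with the nitrophenyl group on N2 and a methyl group each on C3 and C4. The step drawn here, read from left to right, is a ring closure of a C-imidoyl nitrile ylide to an imidazole.

Looking at that drawing, I want to know two things. How high is the barrier on the way to the ring, and how much energy comes out at the end? And how far do those numbers move when the level of theory changes?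

The saddle point and the minima on both sides were optimised at B3LYP-D3(BJ)/def2-SVP in gas phase, and every other level here is a single point on those same structures. For the energies here, barriers are counted from the minimum at the reactant end of the path; unless something else is named they are given in electronic energy, in the gas phase, at B3LYP-D3(BJ)/def2-SVP. On these structures the calculation has the step pass a 1.2 kcal/mol barrier in electronic energy above the minimum at the reactant end of the path at B3LYP-D3(BJ)/def2-SVP in the gas phase and end with a -52.8 kcal/mol reaction energy in electronic energy between the minima at the two ends of the path at B3LYP-D3(BJ)/def2-SVP in the gas phase.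

What happens with a different basis set under the same functional? Take B3LYP-D3(BJ)/6-31G(d) next. The step there shows a 1.1 kcal/mol barrier in electronic energy above the minimum at the reactant end of the path at B3LYP-D3(BJ)/6-31G(d)//B3LYP-D3(BJ)/def2-SVP in the gas phase and a -53.6 kcal/mol reaction energy in electronic energy between the minima at the two ends of the path at B3LYP-D3(BJ)/6-31G(d)//B3LYP-D3(BJ)/def2-SVP in the gas phase. Going from B3LYP-D3(BJ)/def2-SVP to B3LYP-D3(BJ)/6-31G(d)//B3LYP-D3(BJ)/def2-SVP, in electronic energy in the gas phase, moves the barrier, counted from the minimum at the reactant end of the path, by 0.1 kcal/mol, which counts as about the same.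

And with B3LYP-D3(BJ)/def2-TZVP? Computed for that single point are a 1.6 kcal/mol barrier in electronic energy above the minimum at the reactant end of the path at B3LYP-D3(BJ)/def2-TZVP//B3LYP-D3(BJ)/def2-SVP in the gas phase and a -50.1 kcal/mol reaction energy in electronic energy between the minima at the two ends of the path at B3LYP-D3(BJ)/def2-TZVP//B3LYP-D3(BJ)/def2-SVP in the gas phase. Going from B3LYP-D3(BJ)/def2-SVP to B3LYP-D3(BJ)/def2-TZVP//B3LYP-D3(BJ)/def2-SVP, in electronic energy in the gas phase, moves the barrier, counted from the minimum at the reactant end of the path, by 0.4 kcal/mol, which counts as about the same.

Now a different functional, on the same structures: M06-2X/6-31G(d). Its single point carries a 1.6 kcal/mol barrier in electronic energy above the minimum at the reactant end of the path at M06-2X/6-31G(d)//B3LYP-D3(BJ)/def2-SVP in the gas phase and a -61.1 kcal/mol reaction energy in electronic energy between the minima at the two ends of the path at M06-2X/6-31G(d)//B3LYP-D3(BJ)/def2-SVP in the gas phase. Going from B3LYP-D3(BJ)/def2-SVP to M06-2X/6-31G(d)//B3LYP-D3(BJ)/def2-SVP, in electronic energy in the gas phase, moves the barrier, counted from the minimum at the reactant end of the path, by 0.3 kcal/mol, which counts as about the same.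

The same functional with the other basis set is M06-2X/def2-TZVP. The calculation there has a 1.9 kcal/mol barrier in electronic energy above the minimum at the reactant end of the path at M06-2X/def2-TZVP//B3LYP-D3(BJ)/def2-SVP in the gas phase and a -57.9 kcal/mol reaction energy in electronic energy between the minima at the two ends of the path at M06-2X/def2-TZVP//B3LYP-D3(BJ)/def2-SVP in the gas phase. Going from B3LYP-D3(BJ)/def2-SVP to M06-2X/def2-TZVP//B3LYP-D3(BJ)/def2-SVP, in electronic energy in the gas phase, moves the barrier, counted from the minimum at the reactant end of the path, by 0.6 kcal/mol, which counts as about the same.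

A third functional remains, with one basis set: ωB97X-D/def2-TZVP. The series closes with a 1.6 kcal/mol barrier in electronic energy above the minimum at the reactant end of the path at ωB97X-D/def2-TZVP//B3LYP-D3(BJ)/def2-SVP in the gas phase and a -58.9 kcal/mol reaction energy in electronic energy between the minima at the two ends of the path at ωB97X-D/def2-TZVP//B3LYP-D3(BJ)/def2-SVP in the gas phase. Going from B3LYP-D3(BJ)/def2-SVP to ωB97X-D/def2-TZVP//B3LYP-D3(BJ)/def2-SVP, in electronic energy in the gas phase, moves the barrier, counted from the minimum at the reactant end of the path, by 0.4 kcal/mol, which counts as about the same.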